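The 4-fluorophenyl member: `Fc1ccc([C:1]2=[C:6](Cl)[C:2](=[O:8])[C:4](=[O:5])[O:9]2)cc1>>[O+:5]#[C-:4].Fc1ccc([C:1](=[O:9])[C:6](Cl)=[C:2]=[O:8])cc1`. The fluoro member: `F[C:1]1=[C:6](Cl)[C:2](=[O:8])[C:4](=[O:5])[O:9]1>>[O+:5]#[C-:4].F[C:1](=[O:9])[C:6](Cl)=[C:2]=[O:8]`. Each of the two reactions drawn here, read from left to right, is a loss of carbon monoxide from a furan-2,3-dione to an alpha-oxoketene.

Both reactants share a five-membered ring of four carbon atoms and one oxygen atom. Around this ring, O9 is bonded to C4, which carries O5 as a carbonyl oxygen; C4 is bonded to C2, which carries O8 as a second carbonyl oxygen; C2 is bonded to C6, which carries chlorine; C6 is double-bonded to C1, and C1 is bonded to O9. In both reactions two bonds break, O9-C4 and C4-C2, and no new bond between atoms of the drawing appears. C4 departs with O5 as carbon monoxide, and the ring is gone. In the remaining chain, O9-C1 rises to a double bond, C6-C1 drops to a single bond, and C2-C6 rises to a double bond; in the carbon monoxide, C4-O5 rises to a triple bond. The ketene unit of the product runs O8, C2, C6, and C1 with O9 is its oxo carbonyl.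

The one group that differs stands on C1. The 4-fluorophenyl member has a benzene ring there, bonded through a ring carbon and bearing fluorine at the opposite ring position; the fluoro member has a fluorine atom bonded directly to C1. The bond from C1 to this group stays intact in both reactions. C1 is an atom whose ring bonds change order, and the group stands next to O9, an end of the breaking O9-C4 bond. C1 ends as a ketone carbon in the 4-fluorophenyl member and as an acid fluoride carbon in the fluoro member.

Either member's barrier starts from the reactant at its lowest located minimum; no structure is optimised anew in the solvent model: the geometries are the gas-phase ones; gaps of 1.0 kcal/mol or less are left uncalled; the barriers are told in electronic energy, all of them at B3LYP-D3(BJ)/def2-SVP. For the 4-fluorophenyl member the barrier in the gas phase is 35.4 kcal/mol, for the fluoro member it is 17.0 kcal/mol: the two lie 18.4 kcal/mol apart, and the fluoro member has the lower barrier. In a conductor-like polarizable continuum model of acetonitrile the barrier is 38.4 kcal/mol for the 4-fluorophenyl member and 18.4 kcal/mol for the fluoro member, a gap of 20.0 kcal/mol with the fluoro member as the lower. With the change of medium the 4-fluorophenyl member's barrier moves by +3.0 kcal/mol and the fluoro member's by +1.4 kcal/mol; the gap, the fluoro member's barrier less the 4-fluorophenyl member's, goes from -18.4 kcal/mol to -20.0 kcal/mol: a move of 1.6 kcal/mol. Across 345 counted pairs of 238 reactions in this class, a single barrier moves by a median of 3.0 kcal/mol, the gap of a pair by a median of 0.4 kcal/mol, signs left aside; eight of ten gaps keep within 0.9 kcal/mol; where the gap is called in the gas phase, in 196 pairs, the order holds in the conductor-like model of acetonitrile in 183, turns in none and is too close to call in 13; the count holds this pair too. If a further pair of this class is in question, take the gap in the gas phase as the estimate of the gap in the conductor-like model of acetonitrile, usually to within 0.9 kcal/mol; the barriers themselves move at least twice as far: 3.0 kcal/mol in the median against 0.4 kcal/mol; these numbers are on the change of medium alone, not on how true the continuum model is. The gap of this pair moves by 1.6 kcal/mol, which lies beyond the 0.9 kcal/mol of eight in ten; and the order stands: the lower barrier is the fluoro member's in the gas phase and in the conductor-like model of acetonitrile.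

How often such an estimate holds was counted on some computed cases of the class; for further cases it may hold less often.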